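The reaction as drawn, `C=C=[CH:5][NH:3]/[CH:4]=[N:8]/C>>[H]/[N:3]=[CH:4]/[N:8](C)[CH:5]=C=C`, starts from a formamidine in which nitrogen N3 bears a hydrogen and a propadienyl group, attached through its end carbon C5, and nitrogen N8 bears a methyl group. The bonds that change in this step: a carbon-nitrogen bond forms, a carbon-nitrogen bond breaks, a carbon-nitrogen single bond becomes a double bond and a carbon-nitrogen double bond becomes a single bond; the members of its class, steps that start from one molecule, drawn from two public data sets and recomputed here, share this pattern. In the steps of one class the same bonds change and the same ones share an atom; the members have at most 9 non-hydrogen atoms. In the reactant, C4 stands between the two nitrogens: it carries one hydrogen, a single bond to N3 and a double bond to N8. C5 carries one hydrogen and a double bond to the central carbon of the propadienyl group, whose other end is a methylene carbon. N3 and N8 are linked through C4 alone. The propadienyl group changes nitrogen in this step: C5-N8 forms and N3-C5 breaks. Across the carbon between the nitrogens, N3-C4 rises to a double bond and C4-N8 drops to a single bond. At the saddle point the reacting atoms N3, C4, N8 and C5 form a ring of four atoms. New in the product `[H]/[N:3]=[CH:4]/[N:8](C)[CH:5]=C=C` are the bond that gives N8 three carbon substituents, namely the methyl group, C4 and C5, and the double bond from C4 to N3, which now bears a hydrogen as its one substituent. Geometries from B3LYP-D3(BJ)/def2-SVP; on them electronic energies in the gas phase, barriers from the minimum at the reactant end of the path. This step's barrier is 67.3 kcal/mol at B3LYP-D3(BJ)/def2-SVP and 67.9 kcal/mol at ωB97M-V/def2-TZVP: it moves by +0.6 kcal/mol. Eight of ten of the 83 steps of its class computed alike show a move between -2.2 kcal/mol and +4.5 kcal/mol, with a median of -0.6 kcal/mol: this step lies inside that span. Here the allowance outweighs the class's median move, -0.6 kcal/mol; for a next step of this class computed alike, add the class's median to its barrier at B3LYP-D3(BJ)/def2-SVP and allow 5.1 kcal/mol either way for the barrier at ωB97M-V/def2-TZVP: in the class itself that held for eight of ten or more of the steps. Left as it stands, this step's 67.3 kcal/mol at B3LYP-D3(BJ)/def2-SVP lies 0.6 kcal/mol from its barrier at ωB97M-V/def2-TZVP; with the median added the sum reads 66.7 kcal/mol and misses by 1.2 kcal/mol: within the allowance; here the barrier at B3LYP-D3(BJ)/def2-SVP taken as it is lies nearer than the sum. This step belongs to the 83 steps counted.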